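`[CH2:9]=[O+:2][O-:6].C1CC1[CH:5]=[CH2:8]>>C1CC1[C@H:5]1[O:6][O:2][CH2:9][CH2:8]1`

`[CH2:9]=[O+:2][O-:6].Brc1ccc([CH:5]=[CH2:8])cc1>>Brc1ccc([C@@H:5]2[O:6][O:2][CH2:9][CH2:8]2)cc1`

One class holds both reactions shown: taken from left to right as drawn, either one is a 1,3-dipolar cycloaddition of a carbonyl oxide to an alkene.

One group separates the cyclopropyl member from the 4-bromophenyl member: the group on C5, a cyclopropyl group in the one and a 4-bromophenyl group in the other. The left-hand side of each reaction holds two molecules: the carbonyl oxide, with C9 double-bonded to O2, a positive formal charge on O2 and a negative formal charge on O6; and an alkene, with C5 double-bonded to the terminal methylene carbon C8. The right-hand side of each reaction is one molecule, with a five-membered ring of three carbon atoms and two adjacent oxygen atoms. That ring runs through C5, O6, O2, C9 and C8, and closes back on C5. Two bonds form: C9-C8 and O6-C5. C9-O2 drops to a single bond, and C8-C5 drops to a single bond; the two formal charges are gone. On both sides the changed group sits directly on C5, an atom whose bonds change: on the left-hand side C5 is an alkene carbon, on the right-hand side a ring carbon bonded to O6. In the 4-bromophenyl member the bromine stands on the benzene ring, at the position opposite the carbon bonded to C5.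

One definition serves both members: right-hand side less left-hand side, taken between the separate, relaxed molecules of the two sides; the four numbers rest on the structures optimised in the gas phase; what is compared throughout is the electronic reaction energy at B3LYP-D3(BJ)/def2-SVP; lower means more negative or less positive, and a lower member is named only where the two differ by more than 1.0 kcal/mol. In the gas phase the cyclopropyl member shows a reaction energy of -68.2 kcal/mol, the 4-bromophenyl member one of -65.7 kcal/mol; the difference comes to 2.5 kcal/mol, and the lower value belongs to the cyclopropyl member. The reaction energies in a conductor-like polarizable continuum model of acetonitrile are -64.0 kcal/mol (the cyclopropyl member) and -61.2 kcal/mol (the 4-bromophenyl member); the difference comes to 2.8 kcal/mol, and the lower value belongs to the cyclopropyl member. The 4-bromophenyl member's reaction energy less the cyclopropyl member's equals the energy of an exchange on paper, in which the 4-bromophenyl member's reaction runs forwards and the cyclopropyl member's backwards. Putting the conductor-like model of acetonitrile in place of the gas phase shifts the cyclopropyl member's reaction energy by +4.2 kcal/mol and the 4-bromophenyl member's by +4.5 kcal/mol; with its sign, the difference is +2.5 kcal/mol before and +2.8 kcal/mol after the change, 0.3 kcal/mol apart. For this class the count runs over 196 pairs, which draw on 175 reactions: the median shift of a reaction energy is 4.6 kcal/mol in size, the median change of a difference 0.6 kcal/mol; eight in ten differences change by 1.1 kcal/mol or less; of 136 pairs with a lower member in the gas phase, that member is still the lower in the conductor-like model of acetonitrile in 127, the other one in none, and the call is too close in 9; the pairs counted for the class include this pair. On a further pair from this class, take the difference in the conductor-like model of acetonitrile to be its value in the gas phase: within 1.1 kcal/mol of that value eight times out of ten; in 127 of the 136 ranked pairs the lower member stays the same; one reaction energy alone shifts by 4.6 kcal/mol in the median, at least double the 0.6 kcal/mol of a difference; whether the continuum model is right in itself, these counts do not say. Carried over unchanged, this pair's difference would be off by 0.3 kcal/mol, within the 1.1 kcal/mol allowed; and the cyclopropyl member keeps the lower reaction energy from the gas phase to the conductor-like model of acetonitrile.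

How often such an estimate holds was counted on some computed cases of the class; for further cases it may hold less often.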